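`C=C/[CH:2]=[CH:6]\[CH:8]=[C:4](\C(F)(F)F)[CH2:1]CC`

Groups first. C1 carries an ethyl group and H1, and its neighbour C4 carries the trifluoromethyl group. C2 carries a vinyl group, and C6 and C8 link it to C4. The step as drawn: `C=C/[CH:2]=[CH:6]\[CH:8]=[C:4](\C(F)(F)F)[CH2:1]CC>>C=C[CH2:2]/[CH:6]=[CH:8]\[C:4](C(F)(F)F)=[CH:1]\CC`. H1 moves from C1 to C2, so H1-C2 forms and H1-C1 breaks. In the same step C1-C4 rises to a double bond, C8-C6 rises to a double bond, C4-C8 drops to a single bond and C6-C2 drops to a single bond.

As drawn, from left to right, this step is a [1,5]-sigmatropic hydrogen shift.

Open questions for these notes: how high is the saddle point of this shift? What becomes of that height when the kind of energy changes? And from which minimum does the count start?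

For everything below, energies are given in electronic energy at ωB97M-V/def2-TZVP//B3LYP-D3(BJ)/def2-SVP in the gas phase, unless something else is named, and a barrier is counted from the reactant at its lowest located minimum. The reference figure for the shift is a barrier of 44.0 kcal/mol in electronic energy above the reactant at its lowest located minimum at ωB97M-V/def2-TZVP//B3LYP-D3(BJ)/def2-SVP in the gas phase.

Now the kinds of energy, one at a time. Zero-point energy is the vibrational energy that a molecule keeps even at absolute zero. With that term included, the saddle point stands at a barrier of 40.4 kcal/mol in electronic energy with zero-point energy above the reactant at its lowest located minimum at ωB97M-V/def2-TZVP//B3LYP-D3(BJ)/def2-SVP in the gas phase. Enthalpy comes next, and there the shift has a barrier of 39.8 kcal/mol in enthalpy above the reactant at its lowest located minimum at ωB97M-V/def2-TZVP//B3LYP-D3(BJ)/def2-SVP in the gas phase. Free energy is the following entry, with a barrier of 41.7 kcal/mol in free energy (harmonic, 1 atm) above the reactant at its lowest located minimum at ωB97M-V/def2-TZVP//B3LYP-D3(BJ)/def2-SVP in the gas phase. The treatment of the low modes is its own setting, and the calculation has a barrier of 41.3 kcal/mol in free energy (low modes after Grimme, 1 atm) above the reactant at its lowest located minimum at ωB97M-V/def2-TZVP//B3LYP-D3(BJ)/def2-SVP in the gas phase.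

Then the standard state. The harmonic treatment comes to a barrier of 41.7 kcal/mol in free energy (harmonic, 1 M) above the reactant at its lowest located minimum at ωB97M-V/def2-TZVP//B3LYP-D3(BJ)/def2-SVP in the gas phase. The Grimme treatment comes to a barrier of 41.3 kcal/mol in free energy (low modes after Grimme, 1 M) above the reactant at its lowest located minimum at ωB97M-V/def2-TZVP//B3LYP-D3(BJ)/def2-SVP in the gas phase.

Last question on the barrier: where does the count begin? All the figures so far start from the reactant at its lowest located minimum. The path has a starting point of its own, the minimum at its reactant end, and from there the shift has a barrier of 37.4 kcal/mol in electronic energy above the minimum at the reactant end of the path at ωB97M-V/def2-TZVP//B3LYP-D3(BJ)/def2-SVP in the gas phase.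

Where does the step lead?

The shift has a 0.6 kcal/mol reaction energy in electronic energy between the minima at the two ends of the path at ωB97M-V/def2-TZVP//B3LYP-D3(BJ)/def2-SVP in the gas phase.

The step shows a 2.5 kcal/mol reaction energy in electronic energy between the minima at the two ends of the path at B3LYP-D3(BJ)/def2-SVP in the gas phase.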